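Which bonds are made and broken in `C[c:8]1[n:3][n:9][n:6](-c2ccc(F)cc2)[n:1]1>>C[C:8]#[N+:1][N-:6]c1ccc(F)cc1.[N:3]#[N:9]`? As drawn, from left to right, this step is a loss of dinitrogen from a 2-substituted tetrazole to a nitrile imine. C8-N3 and N6-N9 are the two bonds that have to break, and no bond forms between atoms that start apart. The reactant is a neutral five-membered ring of one carbon and four nitrogens, closed in the order C8, N3, N9, N6, N1. C8 carries a methyl group. N6 carries a phenyl ring with a fluorine in the para position to that attachment. Breaking C8-N3 and N6-N9 opens the ring at two places and frees N3 and N9 as dinitrogen, a neutral molecule drawn with a triple bond N3-N9. The other product is an open chain of C8, N1 and N6, with the methyl group on C8 at one end and the fluorophenyl group on N6 at the other. In that chain C8-N1 is drawn as a triple bond, N1 bears a formal positive charge and N6 a formal negative charge.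

The structures are the gas-phase ones throughout, and a solvent model is laid on them in single-point calculations; the level is B3LYP-D3(BJ)/def2-SVP throughout, and the kind of energy is electronic; a barrier is counted from the reactant at its lowest located minimum. This step's barrier is 40.0 kcal/mol in a conductor-like polarizable continuum model of acetonitrile and 40.8 kcal/mol in the SMD (solvation model based on density) continuum model of acetonitrile; that makes a shift of +0.8 kcal/mol. Taking the 274 counted steps of the class together, eight of ten shifts lie from +0.7 kcal/mol to +1.3 kcal/mol, around a median of +1.1 kcal/mol; this step is one of the counted; it lies within that span. If a further step of this class is in question, the estimate of the barrier in the SMD model of acetonitrile is the value in the conductor-like model of acetonitrile plus 1.1 kcal/mol, plus or minus 0.4 kcal/mol, the span's greatest distance from the median; no error of a continuum model is in that margin, only the spread of the shift. With this step's own numbers the rule reads 40.0 kcal/mol plus 1.1 kcal/mol, or 41.1 kcal/mol; computed in the SMD model of acetonitrile, the barrier is 40.8 kcal/mol; the two lie 0.3 kcal/mol apart, inside the margin; without the 1.1 kcal/mol of the rule the gap is 0.8 kcal/mol.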